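How high is the barrier of the step below, how long are its forming bonds at the transition state, and where on the path does that transition state lie?

The forecaster could see the structures, the bonds that change, the level and the medium; it could see no number of the calculation. The step as drawn is `CCC(=O)[N-:3][N+:9](C)=[CH2:1].CC(=O)[C:2]#[CH:6]>>CCC(=O)[N:3]1[N:9](C)[CH2:1][C:2](C(C)=O)=[CH:6]1`. As drawn, from left to right, this step is a 1,3-dipolar cycloaddition of an azomethine imine to an alkyne. Partner A is `[CH2:1]=[N+:9](C)[N-:3]C(=O)CC`, which bears C1, N3 and N9, and partner B is `[CH:6]#[C:2]C(C)=O`, which bears C2 and C6.

In partner A, C1 is a methylene end double-bonded to N9. N9 carries a methyl group and the formal positive charge, and N3 carries the formal negative charge and a propanoyl group. In partner B, C2 bears an acetyl group and is triple-bonded to C6, the terminal carbon. Two bonds form, C1-C2 and N3-C6, so a ring of five atoms closes: N3, N9, C1, C2 and C6. C1-N9 drops to a single bond, and the product has C2-C6 as a double bond.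

From these structures the forecaster pictured partner A as the donor and partner B as the acceptor. It reasoned that the acetyl group should put the largest acceptor lobe on C6, and it expected the N3-C6 distance to be clearly shorter than the C1-C2 distance at the transition state. The forecaster argued that the step should be strongly exothermic, and that a well-matched pair should reach its transition state early on the path. It expected both forming bonds to be still long there. For the barrier, the forecaster reasoned that activated alkynes should react readily with azomethine imines. It thought that the propanoyl group on N3 should raise the cost somewhat. It guessed a length for each forming bond and a height for the barrier.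

The transition state of the calculation has a single imaginary frequency of 264i cm-1. C1-C2 makes up 57% of the stretching of the two forming bonds in the imaginary mode, and N3-C6 makes up 43% of the stretching of the two forming bonds in the imaginary mode.

Start with the bond from the methylene carbon. The optimised structure has C1-C2 at 2.46 Å at the transition state. The forecast of 2.45 Å for C1-C2 came out 0.01 Å too short, which counts as a hit. At the nitrogen end, the computed geometry shows N3-C6 at 2.11 Å. The forecast of 2.20 Å for N3-C6 came out 0.09 Å too long, which counts as a hit. The path ends with C1-C2 at 1.51 Å at the product end of the path and N3-C6 at 1.38 Å.

By bond order is meant the Wiberg bond order in the IAO basis, by charge the IAO charge, at B3LYP-D3(BJ)/def2-SVP. How far have the bonds come by the transition state? The calculation assigns a bond order of 0.19 for C1-C2 at the transition state and a bond order of 0.33 for N3-C6. Beside them stand a bond order of 1.52 for C1-N9 and a bond order of 2.48 for C2-C6. C1-C2 has covered 19% of the way to its product bond order, and N3-C6 has covered 28% of the way to its product bond order. The two forming bonds have made 23% of their change in bond order on average. The blind forecast that the transition state would be early holds: the transition state is early.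

Energies remain. Unless the sentence names something else, read every energy as electronic energy at ωB97M-V/def2-TZVP on geometries from B3LYP-D3(BJ)/def2-SVP in the gas phase and every barrier as measured from the separated molecules. Across the whole step the calculation places a reaction energy that comes to -71.3 kcal/mol in electronic energy between the separate, relaxed molecules of the two sides at ωB97M-V/def2-TZVP//B3LYP-D3(BJ)/def2-SVP in the gas phase.

The climb to the saddle point divides into what each partner pays to deform and what the deformed pair recovers in contact. The 11.0 kcal/mol of electronic energy to distort partner A, the 6.9 kcal/mol of electronic energy to distort partner B and the electronic interaction energy of -15.1 kcal/mol between them add up to the barrier of 2.8 kcal/mol in electronic energy above the separated molecules at B3LYP-D3(BJ)/def2-SVP in the gas phase.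

The medium is the next question. At B3LYP-D3(BJ)/def2-SVP, in electronic energy, the SMD (solvation model based on density) continuum model of acetonitrile in place of the gas phase raises the barrier, counted from the separated molecules, by 1.1 kcal/mol. At B3LYP-D3(BJ)/def2-SVP, in electronic energy, the SMD (solvation model based on density) continuum model of toluene in place of the gas phase moves the barrier, counted from the separated molecules, by 0.5 kcal/mol: the two values count as about the same.

The height of the barrier is the remaining item. With the saddle point and the minima on both sides kept as optimised at B3LYP-D3(BJ)/def2-SVP, the barrier in electronic energy above the separated molecules in the gas phase comes to 2.8 kcal/mol at B3LYP-D3(BJ)/def2-SVP, 5.8 kcal/mol at M06-2X/6-31G(d), 5.4 kcal/mol at ωB97X-D/def2-SVP and 7.6 kcal/mol at ωB97M-V/def2-TZVP. The blind forecast of 12.0 kcal/mol for the barrier in electronic energy above the separated molecules at ωB97M-V/def2-TZVP//B3LYP-D3(BJ)/def2-SVP in the gas phase came out 4.4 kcal/mol too high.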